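`Cl[C:2]1=[CH:9]C[CH:6]=[CH:3]1.c1coc([CH:1]=[O:4])n1`

What changes in this cycloaddition when the group on C2 is chloro in one reaction and methyl in the other?

Both reactions share the aldehyde `O=Cc1ncco1` and the five-membered carbon ring of the diene, with a methylene carbon between C6 and C9. The chloro reaction is `Cl[C:2]1=[CH:9]C[CH:6]=[CH:3]1.c1coc([CH:1]=[O:4])n1>>Cl[C:2]1=[CH:3][C@H:6]2C[C@@H:9]1[O:4][C@H:1]2c1ncco1`. The methyl reaction, `C[C:2]1=[CH:9]C[CH:6]=[CH:3]1.c1coc([CH:1]=[O:4])n1>>C[C:2]1=[CH:3][C@H:6]2C[C@@H:9]1[O:4][C@H:1]2c1ncco1`, differs from it in the group on C2 alone.

In each reaction two bonds form, C6-C1 and C9-O4, where C1 and O4 are the carbon and oxygen of the aldehyde group. C3-C2 rises to a double bond, while C6-C3, C2-C9 and C1-O4 each drop to a single bond. C1, O4, C9, C2, C3 and C6 then make up a six-membered ring, bridged by the methylene carbon.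

The changed group sits on C2, an atom that gains no new bond. C2 lies next to C9, the atom that takes the bond to O4, and C6 stands two bonds away from C2, through C3. Three questions are open. How high is the barrier with each group? What does each transition state look like? Where does each reaction end?

What follows is electronic energy at ωB97M-V/def2-TZVP on geometries from B3LYP-D3(BJ)/def2-SVP in the gas phase, with each barrier counted from the separated molecules, wherever nothing else is named. For the barrier, the calculation finds that from the methyl member to the chloro member the barrier in electronic energy above the separated molecules at ωB97M-V/def2-TZVP//B3LYP-D3(BJ)/def2-SVP in the gas phase goes up by 1.7 kcal/mol, from 16.4 kcal/mol to 18.1 kcal/mol.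

Now to the transition states. In each member the reacting atoms form a ring of six atoms, and the shape is endo. Charges are IAO charges and bond orders are Wiberg bond orders in the IAO basis, at B3LYP-D3(BJ)/def2-SVP. The new bond beside the changed group is C9-O4. How far has it come in each member, how far has C6-C1 come, and what charges do C6, C9, C1 and O4 carry? Across the pair, the two members are about the same in the share of its change in bond order that C6-C1 has made, the share of its change in bond order that C9-O4 has made, the charge on C6, the charge on C9, the charge on C1 and the charge on O4, all at the transition state. For the chloro member, the two new bonds can be set against each other: at the transition state of the chloro member, C6-C1 and C9-O4 are about equally far along. And where on the path do these saddle points stand? In the optimised structures, the transition state is central in both members.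

That leaves the end of the step. Comparing the two sides of each reaction, the reaction energy in electronic energy between the separate, relaxed molecules of the two sides at ωB97M-V/def2-TZVP//B3LYP-D3(BJ)/def2-SVP in the gas phase for the methyl member, -13.9 kcal/mol, is lower than that for the chloro member, -12.8 kcal/mol.

A second pair of barriers comes from the method behind the geometries: the barrier in electronic energy above the separated molecules at B3LYP-D3(BJ)/def2-SVP in the gas phase for the chloro member, 15.6 kcal/mol, is higher than that for the methyl member, 13.6 kcal/mol.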